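Which groups sit on the reacting atoms? In the diene `C/[CH:8]=[CH:7]/[CH:6]=[CH2:5]` a methyl group stands on C8, while the other terminus, C5, is a plain methylene end. In the dienophile `COC(=O)[CH:1]=[CH2:3]` the ester group stands on C1, and C3 is a methylene end.

Which bonds must change? C5-C1 forms and C8-C3 forms, and the product `COC(=O)[C@H:1]1[CH2:5][CH:6]=[CH:7][C@H:8](C)[CH2:3]1` holds a six-membered ring. C6-C7 rises to a double bond. C5-C6 drops to a single bond, C7-C8 drops to a single bond, and C1-C3 drops to a single bond. The path taken is exo, with the ester's carbonyl group s-cis to the C1-C3 double bond.

What would one expect from the structures alone? The forecaster reasoned that the ester group would activate the dienophile and that the methyl group would act as a mild donor on the diene. It reasoned that this pairing of the termini would not be the most polarised match. The forecaster judged that the exo and s-cis arrangement should cost only a small amount. The forecaster thought that trading two pi bonds for two sigma bonds in an unstrained ring should release much energy, and it thought that the two substituents would hardly change this.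

From where is the climb counted? Here barriers are counted from the separated molecules; unless something else is named they are given in electronic energy, in the gas phase, at ωB97M-V/def2-TZVP//B3LYP-D3(BJ)/def2-SVP.

How high is the saddle point? The calculation finds a barrier in electronic energy above the separated molecules at ωB97M-V/def2-TZVP//B3LYP-D3(BJ)/def2-SVP in the gas phase that comes to 17.5 kcal/mol. On this height, the blind forecast of 18.0 kcal/mol for the barrier in electronic energy above the separated molecules at ωB97M-V/def2-TZVP//B3LYP-D3(BJ)/def2-SVP in the gas phase was 0.5 kcal/mol too high, which counts as a hit.

What does the whole reaction yield? The blind forecast of -40.0 kcal/mol for the reaction energy in electronic energy between the separate, relaxed molecules of the two sides at ωB97M-V/def2-TZVP//B3LYP-D3(BJ)/def2-SVP in the gas phase was 4.9 kcal/mol too high.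

What do the vibrations add? Next to the bare energy stands a barrier in electronic energy with zero-point energy above the separated molecules at ωB97M-V/def2-TZVP//B3LYP-D3(BJ)/def2-SVP in the gas phase that comes to 19.5 kcal/mol. With thermal terms the same saddle point has a barrier in enthalpy above the separated molecules at ωB97M-V/def2-TZVP//B3LYP-D3(BJ)/def2-SVP in the gas phase that comes to 18.6 kcal/mol.

The free energy of activation is the free energy of the saddle point minus that of the starting molecules, with enthalpy and entropy both counted at a stated temperature and standard state.

What does it come to here? The harmonic treatment yields a barrier in free energy (harmonic, 1 atm) above the separated molecules at ωB97M-V/def2-TZVP//B3LYP-D3(BJ)/def2-SVP in the gas phase that comes to 32.6 kcal/mol. Changing the standard state leaves a barrier in free energy (harmonic, 1 M) above the separated molecules at ωB97M-V/def2-TZVP//B3LYP-D3(BJ)/def2-SVP in the gas phase that comes to 30.7 kcal/mol. Treating the low modes differently gives a barrier in free energy (low modes after Grimme, 1 M) above the separated molecules at ωB97M-V/def2-TZVP//B3LYP-D3(BJ)/def2-SVP in the gas phase that comes to 31.3 kcal/mol.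

What do other levels say of the same geometries? Keeping the structures of the saddle point and of the minima on both sides as B3LYP-D3(BJ)/def2-SVP gave them, the barrier in electronic energy above the separated molecules in the gas phase is 11.3 kcal/mol at B3LYP-D3(BJ)/def2-SVP, 14.8 kcal/mol at B3LYP-D3(BJ)/def2-TZVP, 11.7 kcal/mol at PBE0-D3(BJ)/def2-TZVP, 15.3 kcal/mol at ωB97X-D/def2-SVP and 17.5 kcal/mol at ωB97M-V/def2-TZVP.

And a surrounding medium? For one solvent model, going from the gas phase to a conductor-like polarizable continuum model of toluene at B3LYP-D3(BJ)/def2-SVP, in electronic energy, moves the barrier, counted from the separated molecules, by 0.5 kcal/mol, which counts as about the same. For the other, going from the gas phase to a conductor-like polarizable continuum model of acetonitrile at B3LYP-D3(BJ)/def2-SVP, in electronic energy, moves the barrier, counted from the separated molecules, by 0.8 kcal/mol, which counts as about the same.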